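Question: for the step `CC[NH+:9](CC)[BH3-:7].O=[C:6]=[O:3]>>CC[N:9](CC)[BH2:7].O=[CH:6][OH:3]`, how high is the barrier and what does the transition state look like?

The forecaster reasoned from the structures that H7 on B7 would be hydridic and H9 on N9 acidic. The step drawn here, read from left to right, is a transfer of two hydrogens from an amine borane to carbon dioxide. Partner A is `[BH3-:7][NH+:9](CC)CC`, which bears H9, H7, B7 and N9, and partner B is `O=[C:6]=[O:3]`, which bears O3 and C6. Two bonds form, H9-O3 and H7-C6, and two break, H9-N9 and B7-H7, while C6-O3 drops to a single bond.

The forecaster expected H7 to reach C6 as the carbon of partner B bends. It reasoned that this arrival would put negative charge on O3. The forecaster argued that only this charge would make O3 basic enough to pull H9 from N9. B7-H7 should therefore be stretched beyond its normal length at the transition state by a greater proportion than H9-N9. Carbon dioxide should be a poor acceptor of hydride until it bends, and the forecaster judged that distortion to be the main cost of the barrier. The forecaster expected the two ethyl groups on N9 to make H9 less acidic and H7 more hydridic, and it reasoned that these effects would partly cancel. The forecaster expected B7-N9 to strengthen with the loss of both hydrogens, and it thought that this would stabilise the product side. It concluded that the transition state should sit near the middle of the path.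

The calculation now takes these points in turn. The saddle point has a single imaginary frequency of 1156i cm-1. Within that mode, of the stretching of the four forming and breaking bonds in the imaginary mode, H9-N9 makes up 46%, and of the stretching of the four forming and breaking bonds in the imaginary mode, B7-H7 makes up 5%.

Now the breaking bonds, each from the reactant end. For H9-N9 the calculation has an H9-N9 distance of 1.03 Å at the reactant end of the path and an H9-N9 distance of 1.25 Å at the transition state. The forecast of 1.22 Å for H9-N9 was 0.03 Å too short, which counts as a hit. The boron end of the step comes next. For B7-H7 the optimised structure has a B7-H7 distance of 1.22 Å at the reactant end of the path and a B7-H7 distance of 1.57 Å at the transition state. The forecast of 1.40 Å for B7-H7 was 0.17 Å too short. On the forming side the saddle point shows an H9-O3 distance of 1.24 Å and an H7-C6 distance of 1.23 Å. The product end of the path has an H9-O3 distance of 0.98 Å at the product end of the path and an H7-C6 distance of 1.12 Å.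

The frontier orbitals of the two partners come next. The calculation places the HOMO of partner A at -7.2 eV at B3LYP-D3(BJ)/def2-SVP and the LUMO of partner B at 0.8 eV at B3LYP-D3(BJ)/def2-SVP. The gap from the HOMO of partner B to the LUMO of partner A at B3LYP-D3(BJ)/def2-SVP, 11.0 eV, is larger than the gap from the HOMO of partner A to the LUMO of partner B at B3LYP-D3(BJ)/def2-SVP, 8.0 eV.

Energies enter here: what follows is free energy (harmonic, 1 atm) at ωB97M-V/def2-TZVP on geometries from B3LYP-D3(BJ)/def2-SVP in the gas phase wherever nothing else is named, with each barrier counted from the complex of the two partners. The cost of distorting the two partners comes first. The electronic distortion energy of partner B at B3LYP-D3(BJ)/def2-SVP in the gas phase, 42.4 kcal/mol, is smaller than that of partner A, 47.3 kcal/mol. At this level, the forecast that bending carbon dioxide would be the main cost of the barrier does not hold. The free-energy barrier is next. With the saddle point and the minima on both sides kept as optimised at B3LYP-D3(BJ)/def2-SVP, the barrier in free energy (harmonic, 1 atm) above the complex of the two partners in the gas phase comes to 23.2 kcal/mol at B3LYP-D3(BJ)/def2-SVP, 25.5 kcal/mol at B3LYP-D3(BJ)/def2-TZVP, 26.6 kcal/mol at M06-2X/6-311+G(d,p), 25.8 kcal/mol at ωB97X-D/def2-SVP and 28.9 kcal/mol at ωB97M-V/def2-TZVP. The blind forecast of 28.0 kcal/mol for the barrier in free energy (harmonic, 1 atm) above the complex of the two partners at ωB97M-V/def2-TZVP//B3LYP-D3(BJ)/def2-SVP in the gas phase was 0.9 kcal/mol too low, which counts as a hit.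

What remains is the look of the transition state. Here charges are IAO charges and bond orders are Wiberg bond orders in the IAO basis, at B3LYP-D3(BJ)/def2-SVP. Among the bonds that break, the bond order of H9-N9 at the transition state, 0.46, is larger than that of B7-H7, 0.30. Among those that form, the bond order of H7-C6 at the transition state, 0.62, is larger than that of H9-O3, 0.41. Each hydrogen can be followed between its two atoms. At the transition state, H9-O3 and H9-N9 are about equally far along, and at the transition state, H7-C6 and B7-H7 are about equally far along. The path has a single stage. The four forming and breaking bonds have made 59% of their change in bond order on average at the transition state. The blind forecast that the transition state would be central holds: the transition state is central.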